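`CS/[CH:3]=[CH:6]/[CH:2]=[CH2:7].C1COC(C[CH:4]=[O:8])O1`

What does exchanging the group on C3 do to the ring closure of a diene with an aldehyde?

The single change is that group: the methylthio member carries a methylthio group on C3, the methyl member carries a methyl group there, and nothing else differs. The methylthio case is drawn as `CS/[CH:3]=[CH:6]/[CH:2]=[CH2:7].C1COC(C[CH:4]=[O:8])O1>>CS[C@H:3]1[CH:6]=[CH:2][CH2:7][C@H:4](CC2OCCO2)[O:8]1`, and the diene of the methyl member is `C/[CH:3]=[CH:6]/[CH:2]=[CH2:7]`. In the aldehyde `C1COC(C[CH:4]=[O:8])O1`, the carbonyl carbon C4 bears a methylene group joined to a five-membered ring with two oxygens. Reading the drawing forward, C7-C4 forms and C3-O8 forms, closing the new ring of `CS[C@H:3]1[CH:6]=[CH:2][CH2:7][C@H:4](CC2OCCO2)[O:8]1`, whose six ring atoms are O8, C3, C6, C2, C7 and C4. C4-O8 drops to a single bond, and C2-C6 rises to a double bond. C7-C2 and C6-C3 drop to single bonds. The varied group stands directly on C3, an atom that gains a bond.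

How high is the barrier with each group? How long are the two new bonds at each transition state, how far have they come, and how evenly?

For the barrier, note that energies are given in electronic energy at ωB97M-V/def2-TZVP//B3LYP-D3(BJ)/def2-SVP in the gas phase and a barrier is counted from the separated molecules, unless something else is named. The members are compared by their exo transition states, and the endo ones are left out. In the calculation, going from the methylthio member to the methyl member raises the barrier in electronic energy above the separated molecules at ωB97M-V/def2-TZVP//B3LYP-D3(BJ)/def2-SVP in the gas phase by 4.2 kcal/mol, from 19.8 kcal/mol to 24.0 kcal/mol. For comparison, the barrier in electronic energy above the separated molecules at B3LYP-D3(BJ)/def2-SVP in the gas phase for the methylthio member, 12.9 kcal/mol, is lower than that for the methyl member, 19.3 kcal/mol.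

Now the transition states. The group stands on C3. The bond to ask about next is C3-O8. How long is it in each member? C3-O8 at the transition state of the methyl member, 2.06 Å, is shorter than that bond at the transition state of the methylthio member, 2.17 Å. Then comes C7-C4, at the other end of the diene: C7-C4 at the transition state of the methyl member, 2.05 Å, is longer than that bond at the transition state of the methylthio member, 1.95 Å.

To follow how far each bond has come, note that by bond order is meant the Wiberg bond order in the IAO basis, at B3LYP-D3(BJ)/def2-SVP. How far have the two new bonds come on average? The mean share of their change in bond order that the two forming bonds have made at the transition state of the methylthio member, 41%, and that at the transition state of the methyl member, 40%, are about the same. Which of them is further along with the sulfur group on C3? At the transition state of the methylthio member, C7-C4 is further along than C3-O8. How evenly do the two change? The synchronicity at the transition state of the methylthio member, 0.68, is smaller than that at the transition state of the methyl member, 0.83. Where on the path does the saddle point stand? The transition state is central in both members. And where does the step end? The reaction energy in electronic energy between the separate, relaxed molecules of the two sides at ωB97M-V/def2-TZVP//B3LYP-D3(BJ)/def2-SVP in the gas phase for the methylthio member, -31.4 kcal/mol, is lower than that for the methyl member, -28.8 kcal/mol.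

Which distance at the transition state goes with the barrier in this pair?

In this pair the lower barrier in electronic energy above the separated molecules at ωB97M-V/def2-TZVP//B3LYP-D3(BJ)/def2-SVP in the gas phase goes with the longer C3-O8 distance at the transition state.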